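What sits on the reacting atoms? The step as drawn is `C[c:7]1[n:10][cH:8][cH:5][n:1][n:9]1.CN(C)/[CH:2]=[CH:4]/C=O>>CN(C)[C@@H:2]1[C@@:7]2(C)[N:10]=[CH:8][C@H:5]([N:1]=[N:9]2)[C@H:4]1C=O`. The step drawn here, read from left to right, is a Diels-Alder reaction of an azine with an alkene. In the six-membered ring, C7 bears a methyl group and stands between N9 and N10. Across the ring, C5 bears only hydrogen and stands between N1 and C8. On the alkene, C2 carries the dimethylamino group and C4 carries the formyl group. Two bonds form, C7-C2 and C5-C4. In the product N9-N1 and N10-C8 are drawn as double bonds, and C2-C4 drops to a single bond.

How high should the climb be? The forecaster reasoned that an electron-poor ring and an electron-rich alkene would bring the barrier below that of an unactivated pair. The forecaster thought that the lost ring stabilisation and the formyl group would keep the barrier up. And what of the whole step? The forecaster judged that the two new sigma bonds should outweigh the spent alkene pi bond and the lost ring stabilisation. It expected a nitrogen-nitrogen bridge of no special stability, and it concluded that the step would run downhill.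

Any number needs its terms fixed first: unless something else is named, an energy here is an electronic energy at ωB97M-V/def2-TZVP on geometries from B3LYP-D3(BJ)/def2-SVP in the gas phase, and a barrier is counted from the separated molecules. The transition state, with the formyl group s-cis to the reacting C2-C4 double bond, stands at a barrier of 27.4 kcal/mol in electronic energy above the separated molecules at ωB97M-V/def2-TZVP//B3LYP-D3(BJ)/def2-SVP in the gas phase. The blind forecast of 19.0 kcal/mol for the barrier in electronic energy above the separated molecules at ωB97M-V/def2-TZVP//B3LYP-D3(BJ)/def2-SVP in the gas phase came out 8.4 kcal/mol too low.

Is that the barrier that a chemist wants? Zero-point energy comes next, and the calculation has a barrier of 28.7 kcal/mol in electronic energy with zero-point energy above the separated molecules at ωB97M-V/def2-TZVP//B3LYP-D3(BJ)/def2-SVP in the gas phase. For the enthalpy, the figure is a barrier of 27.8 kcal/mol in enthalpy above the separated molecules at ωB97M-V/def2-TZVP//B3LYP-D3(BJ)/def2-SVP in the gas phase. The free energy of activation is the free energy of the saddle point minus that of the starting state, at a stated temperature and standard state. The first such figure is a barrier of 43.2 kcal/mol in free energy (harmonic, 1 atm) above the separated molecules at ωB97M-V/def2-TZVP//B3LYP-D3(BJ)/def2-SVP in the gas phase. What do the low modes do? Their treatment leaves a barrier of 43.3 kcal/mol in free energy (low modes after Grimme, 1 atm) above the separated molecules at ωB97M-V/def2-TZVP//B3LYP-D3(BJ)/def2-SVP in the gas phase. And the standard state? Its change, on the harmonic treatment, brings a barrier of 41.3 kcal/mol in free energy (harmonic, 1 M) above the separated molecules at ωB97M-V/def2-TZVP//B3LYP-D3(BJ)/def2-SVP in the gas phase. With both changed, the figure is a barrier of 41.4 kcal/mol in free energy (low modes after Grimme, 1 M) above the separated molecules at ωB97M-V/def2-TZVP//B3LYP-D3(BJ)/def2-SVP in the gas phase.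

Must the count start from the separated molecules? The two partners also form a complex. From there the saddle point carries a barrier of 35.8 kcal/mol in electronic energy above the complex of the two partners at ωB97M-V/def2-TZVP//B3LYP-D3(BJ)/def2-SVP in the gas phase. The free-energy count from that complex comes to a barrier of 37.9 kcal/mol in free energy (low modes after Grimme, 1 M) above the complex of the two partners at ωB97M-V/def2-TZVP//B3LYP-D3(BJ)/def2-SVP in the gas phase.

Where does the step lead? The path shows a reaction energy in electronic energy between the minima at the two ends of the path at ωB97M-V/def2-TZVP//B3LYP-D3(BJ)/def2-SVP in the gas phase that comes to 7.2 kcal/mol. The geometry method gives a reaction energy in electronic energy between the minima at the two ends of the path at B3LYP-D3(BJ)/def2-SVP in the gas phase that comes to 16.3 kcal/mol. The two sides show a reaction energy in electronic energy between the separate, relaxed molecules of the two sides at ωB97M-V/def2-TZVP//B3LYP-D3(BJ)/def2-SVP in the gas phase that comes to -3.0 kcal/mol. The blind forecast of -12.0 kcal/mol for the reaction energy in electronic energy between the separate, relaxed molecules of the two sides at ωB97M-V/def2-TZVP//B3LYP-D3(BJ)/def2-SVP in the gas phase came out 9.0 kcal/mol too low.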